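`COC(=O)O[C:2]1=[CH:6][CH:4]=[CH:7][C@:1]1(C)[C:5](=O)OC`

Notes for later, on one step around a substituted five-membered ring. Start with the drawing. The reactant has a five-membered carbon ring, and C1 is the ring atom with no hydrogen and no double bond: it carries a methyl group and a methyl ester group, bonded through the ester's carbonyl carbon, C5. One neighbour of C1 is C2, which carries the oxygen of a methyl carbonate group. The other neighbour is C7, a ring carbon with one hydrogen, double-bonded to C4. C4 is joined to C6, and C6 is double-bonded to C2, which closes the ring. Here is the reaction as drawn, with labels on the reacting atoms: `COC(=O)O[C:2]1=[CH:6][CH:4]=[CH:7][C@:1]1(C)[C:5](=O)OC>>COC(=O)O[C:2]1=[C:1](C)[C@@H:7]([C:5](=O)OC)[CH:4]=[CH:6]1`.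

As drawn, from left to right, this step is a [1,5]-sigmatropic shift of an acyl group around a cyclopentadiene ring.

C5-C7 forms. C5-C1 breaks. So the ester group ends up on C7, C7 keeps its hydrogen, and C1 keeps its methyl group. C1-C2 rises to a double bond, and C4-C6 rises to a double bond. C7-C4 drops to a single bond, and C6-C2 drops to a single bond. The methyl carbonate group stays on C2. The ring stays five-membered. The stereocentre sits at C1 in the reactant and at C7 in the product.

Now to the calculation. For these notes, energies are given in electronic energy at B3LYP-D3(BJ)/def2-SVP in the gas phase, unless something else is named, and a barrier is counted from the minimum at the reactant end of the path. Also, the bond orders are of Wiberg's kind, in the IAO basis and the charges are IAO charges.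

How long are C5-C7 and C5-C1 near the start of the stretch where they change, and where does the energy stand there? At 1% of the stretch of the path in which the bonds change the electronic energy at B3LYP-D3(BJ)/def2-SVP in the gas phase is 9.0 kcal/mol above the minimum at the reactant end of the path, with C5-C7 at 2.24 Å (bond order 0.06), C5-C1 at 1.57 Å (0.86).

Where along that stretch does the transition state lie? The transition state lies at 45% of the stretch of the path in which the bonds change. Judged by how far the bond changes have come, the transition state is central. Along the path the bonds change in one stage.

How high is the transition state? The calculation finds a barrier in electronic energy above the minimum at the reactant end of the path at B3LYP-D3(BJ)/def2-SVP in the gas phase that comes to 28.6 kcal/mol. Beside it stands a barrier in electronic energy above the minimum at the reactant end of the path at ωB97M-V/def2-TZVP//B3LYP-D3(BJ)/def2-SVP in the gas phase that comes to 30.2 kcal/mol.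

Then back to C5 and its bonds to C7 and C1, near the other end of the stretch. At 98% of the stretch of the path in which the bonds change the electronic energy at B3LYP-D3(BJ)/def2-SVP in the gas phase is 7.2 kcal/mol above the minimum at the reactant end of the path, with C5-C7 at 1.56 Å (bond order 0.88), C5-C1 at 2.28 Å (0.05). At 98% of that stretch the path is not yet at its end: the energy there lies 9.6 kcal/mol above the minimum at the product end of the path. The step has a reaction energy of -2.4 kcal/mol in electronic energy between the minima at the two ends of the path at B3LYP-D3(BJ)/def2-SVP in the gas phase.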